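Given the reaction `C[C:7]([N+](=O)[O-])=[CH2:1].FC(F)(F)c1cccc([C:4](=[O:2])[O:5][OH:10])c1>>C[C@@:7]1([N+](=O)[O-])[CH2:1][O:10]1.FC(F)(F)c1cccc([C:4]([OH:2])=[O:5])c1`, the forecaster thought at once of the nitro group on C7.

As drawn, from left to right, this step is an epoxidation of an alkene by a peracid (the Prilezhaev reaction).

Partner A is `[CH2:1]=[C:7](C)[N+](=O)[O-]`, which bears C1 and C7, and partner B is `[O:2]=[C:4]([O:5][OH:10])c1cccc(C(F)(F)F)c1`, which bears O2, H10, C4, O5 and O10. In partner A a double bond joins C7 to the methylene end C1, and C7 also carries a methyl group. Partner B has a trifluoromethyl group on its ring and a peroxy chain that ends in O10 and H10. Going from the left side to the right, C1-O10, C7-O10 and H10-O2 must form, while O10-O5 and O10-H10 must break.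

The forecaster reasoned that the nitro group would drain density from the double bond and leave it a poor nucleophile toward an electrophilic oxygen. The methyl group was thought to make up for little of this. The trifluoromethyl group should make the peroxide oxygen more electrophilic and should bring the barrier down somewhat. The forecaster judged that the nitro group would outweigh this effect, and it expected a barrier clearly above that of a simple alkyl alkene with this kind of oxidant.

The forecaster pictured a transition state marked by oxygen-oxygen cleavage and initial carbon-oxygen bonding. H10 should still be held mainly by O10 and should already be pulled toward O2. The O10-O5 bond should be stretched beyond its normal length and should still be short of broken. The forecaster reasoned that an electron-poor alkene would move the transition state somewhat forward, and it reasoned that the strong release of energy would keep it from being late. The forecaster concluded that the transition state would be central, and it guessed a length for O10-O5 and another for H10-O2.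

How high is the climb? For the energies, the level is ωB97M-V/def2-TZVP//B3LYP-D3(BJ)/def2-SVP in the gas phase and the energies are given in electronic energy, unless something else is named; a barrier is counted from the separated molecules. Bending the two molecules into their transition-state shapes carries a cost on each side: the electronic distortion energy of partner B at B3LYP-D3(BJ)/def2-SVP in the gas phase, 25.5 kcal/mol, is larger than that of partner A, 3.2 kcal/mol. The 3.2 kcal/mol of electronic energy to distort partner A, the 25.5 kcal/mol of electronic energy to distort partner B and the electronic interaction energy of -13.1 kcal/mol between them add up to the barrier of 15.6 kcal/mol in electronic energy above the separated molecules at B3LYP-D3(BJ)/def2-SVP in the gas phase. On the geometries optimised at B3LYP-D3(BJ)/def2-SVP, the saddle point's and those of the minima on both sides, the barrier in electronic energy above the separated molecules in the gas phase comes to 15.6 kcal/mol at B3LYP-D3(BJ)/def2-SVP, 14.2 kcal/mol at B3LYP-D3(BJ)/6-31G(d), 20.5 kcal/mol at PBE0-D3(BJ)/def2-TZVP, 28.1 kcal/mol at ωB97X-D/def2-TZVP and 28.4 kcal/mol at ωB97M-V/def2-TZVP. The blind forecast of 22.0 kcal/mol for the barrier in electronic energy above the separated molecules at ωB97M-V/def2-TZVP//B3LYP-D3(BJ)/def2-SVP in the gas phase lies 6.4 kcal/mol under the calculated value.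

Now the geometry of the saddle point, which carries a single imaginary frequency of 526i cm-1. The peroxide link comes in with an O10-O5 distance of 1.42 Å at the reactant end of the path and then stands at an O10-O5 distance of 1.82 Å at the transition state. The forecast of 1.90 Å for O10-O5 is 0.08 Å longer than the calculated value and counts as a hit.

The bond from O10 to its hydrogen comes in with an O10-H10 distance of 0.99 Å at the reactant end of the path and then stands at an O10-H10 distance of 1.03 Å at the transition state. The carbonyl oxygen O2 reaches toward H10 with an H10-O2 distance of 1.59 Å. On that contact, the forecast of 1.45 Å for H10-O2 is 0.14 Å shorter than the calculated value.

At the double bond, C1-O10 at the transition state, 1.84 Å, is shorter than C7-O10, 2.21 Å.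

Bond orders are Wiberg bond orders in the IAO basis and charges are IAO charges, at B3LYP-D3(BJ)/def2-SVP. At the methylene end, C1-O10 has covered 49% of the way to its product bond order at the transition state. At the carbon with the nitro group, C7-O10 has covered 25% of the way to its product bond order. For the peroxide link, O10-O5 has covered 47% of the way to its product bond order. On the hydrogen's route, O10-H10 has covered 10% of the way to its product bond order, and H10-O2 has covered 22% of the way to its product bond order. The several forming and breaking bonds have made 30% of their change in bond order on average. For the transition state as a whole, the blind forecast that the transition state would be central does not hold: the transition state is early.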